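`C/[CH:2]=[CH:9]/[CH:3]=[CH2:4].C=C[CH:7]=[O:5]>>C=C[C@@H:7]1[C@@H:2](C)[CH:9]=[CH:3][CH2:4][O:5]1`

`CO/[CH:2]=[CH:9]/[CH:3]=[CH2:4].C=C[CH:7]=[O:5]>>C=C[C@H:7]1[C@H:2](OC)[CH:9]=[CH:3][CH2:4][O:5]1`

Each of the two reactions drawn here, read from left to right, is a hetero-Diels-Alder reaction of a diene with a heterodienophile.

The methyl member and the methoxy member share the same partner, a small aldehyde with a vinyl group on its carbonyl carbon C7 and with O5 as its carbonyl oxygen. They also share the same open-chain diene backbone of four carbons: double bonds at C2-C9 and C3-C4, a single bond at C9-C3, and a plain methylene end at C4. Two bonds form in each reaction: C2-C7 between two carbons, and C4-O5 between carbon and oxygen. Nothing is drawn as coming apart completely. C2-C9, C3-C4 and C7-O5 each drop to a single bond, and C9-C3 rises to a double bond. The one change from member to member is the group on C2: a methyl group in the methyl member, and a methoxy group, bound through its oxygen, in the methoxy member. C2 is itself a reacting atom, an end of the diene and a partner in a new bond. Each product is a ring of six atoms, five carbons and one oxygen, running O5, C7, C2, C9, C3, C4. On that ring the vinyl group stands at C7, and the methyl or methoxy group stands at the neighbouring C2.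

Every barrier below is an electronic energy at B3LYP-D3(BJ)/def2-SVP; the two barriers have the same kind of zero: the separated molecules; both media use one set of geometries, optimised in the gas phase; two barriers that lie 1.0 kcal/mol or less apart count as too close to call. Each member's transition state is the exo one; the endo paths are not compared here. In the gas phase the calculation gives 22.8 kcal/mol for the methyl member and 25.7 kcal/mol for the methoxy member; the gap is 2.9 kcal/mol, and the lower barrier is the methyl member's. In a conductor-like polarizable continuum model of acetonitrile one finds a barrier of 24.5 kcal/mol for the methyl member and of 27.1 kcal/mol for the methoxy member; the methyl member's is the lower by 2.6 kcal/mol. The barriers move by +1.7 kcal/mol for the methyl member and by +1.4 kcal/mol for the methoxy member between the gas phase and the conductor-like model of acetonitrile; the methoxy member's barrier less the methyl member's makes a gap of +2.9 kcal/mol before the change and of +2.6 kcal/mol after, a move of 0.3 kcal/mol. Over 501 counted pairs, made of 513 reactions of this class, the sizes of the moves have these medians: 0.9 kcal/mol for a barrier, 0.6 kcal/mol for a gap; for eight of ten gaps the move is 1.3 kcal/mol or less; where the gap is called in the gas phase, in 350 pairs, the order holds in the conductor-like model of acetonitrile in 322, turns in none and is too close to call in 28; this pair is among those counted. When a further pair of the class is taken up, the estimate of the gap in the conductor-like model of acetonitrile is the gap in the gas phase, to within 1.3 kcal/mol in eight cases of ten; a barrier by itself moves by 0.9 kcal/mol in the median, more than a gap (0.6 kcal/mol) but less than twice as far; none of these numbers says how accurate the continuum model is. Here the gap moves by 0.3 kcal/mol, which is within the allowance of 1.3 kcal/mol; the methyl member has the lower barrier in the gas phase and in the conductor-like model of acetonitrile alike: the order holds.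

How often such an estimate holds was counted on some computed cases of the class; for further cases it may hold less often.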